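`c1ccc([C:2]#[N+:8][CH2-:9])cc1.FC(F)(F)OC[C:3]#[CH:7]>>FC(F)(F)OC[C:3]1=[CH:7][C:2](c2ccccc2)=[N:8][CH2:9]1`

`c1ccc([C:2]#[N+:8][CH2-:9])cc1.COCC[C:3]#[CH:7]>>COCC[C:3]1=[CH:7][C:2](c2ccccc2)=[N:8][CH2:9]1`

Taken from left to right as drawn, the one reaction is a 1,3-dipolar cycloaddition of a nitrile ylide to an alkyne and so is the other.

One group separates the two reactions: the trifluoromethoxy member has a trifluoromethoxy group at the place where the methoxymethyl member has a methoxymethyl group. On the left-hand side of each reaction stand two molecules. One is the same in both members: a nitrile ylide with a phenyl ring on C2, N8 in the middle of the chain of C2, N8 and C9, and a methylene end at C9. N8 carries a positive formal charge and C9 a negative one. The other molecule is a terminal alkyne, with hydrogen on C7 and the side chain that holds the changed group on C3. On the right-hand side of each reaction stands one molecule with a five-membered ring. Its ring runs through C2, C7, C3, C9 and N8. Two bonds form in both members, C2-C7 and C9-C3, and no bond breaks outright. C7-C3, a triple bond on the left, is a double bond on the right. The carbon-nitrogen bond at the phenyl-bearing carbon, triple on the left, is double on the right, and the formal charges are gone. The changed group stands on a methylene carbon, and that methylene carbon is bonded to C3. This holds on both sides of each reaction: in the alkyne, and in the ring product, where C3 is a ring atom. The group thus sits one carbon away from an atom whose bonds change.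

Which member has the lower, that is the more negative, reaction energy is said only for differences above 1.0 kcal/mol; only the kind of energy changes; level and medium stay B3LYP-D3(BJ)/def2-SVP and the gas phase; structures are not part of the comparison: reactants and products are those of B3LYP-D3(BJ)/def2-SVP, and so are the harmonic frequencies; both reaction energies are defined alike: the difference between the separate, relaxed molecules of the two sides, with the left-hand side subtracted; a molecule's zero-point-corrected energy takes in, beside the electronic energy, the energy that its harmonic vibrations keep at absolute zero.

For the reaction energy in electronic energy the calculation returns -96.7 kcal/mol for the trifluoromethoxy member and -94.7 kcal/mol for the methoxymethyl member; the two differ by 2.0 kcal/mol, with the trifluoromethoxy member the lower.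

In the zero-point-corrected energy, -91.1 kcal/mol is computed as the reaction energy of the trifluoromethoxy member, -89.0 kcal/mol as that of the methoxymethyl member, so that the trifluoromethoxy member lies 2.1 kcal/mol lower.

The methoxymethyl member's reaction energy less the trifluoromethoxy member's equals the energy of an exchange on paper, in which the methoxymethyl member's reaction runs forwards and the trifluoromethoxy member's backwards.

On going from electronic energy to the zero-point-corrected energy the reaction energy of the trifluoromethoxy member shifts by +5.6 kcal/mol, the one of the methoxymethyl member by +5.7 kcal/mol; that takes the difference from +2.0 kcal/mol to +2.1 kcal/mol: a change of 0.1 kcal/mol.

Within the class (175 counted pairs from 187 reactions), signs aside, the median is 5.7 kcal/mol for a reaction energy's shift and 0.1 kcal/mol for a difference's change, and 0.7 kcal/mol bounds the change in eight pairs out of ten; 99 pairs can be ranked in electronic energy, and in the zero-point-corrected energy the ranking is unchanged in 93, reversed in none and lost, as too close, in 6; this pair is part of that count.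

If the pair is a new one of this class, the difference in the zero-point-corrected energy can be put equal to the one in electronic energy, a rule that is off by 0.7 kcal/mol or less eight times out of ten; of the 99 ranked pairs the ranking survives in 93; one reaction energy alone shifts by 5.7 kcal/mol in the median, at least double the 0.1 kcal/mol of a difference; the counts compare one setting with the other and give no verdict on the harmonic treatment.

This pair: a change of 0.1 kcal/mol in the difference, within the 0.7 kcal/mol that covers eight pairs in ten; in electronic energy as in the zero-point-corrected energy, the lower reaction energy belongs to the trifluoromethoxy member.

How often such an estimate holds was counted on some computed cases of the class; for further cases it may hold less often.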